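In the reaction `CCS[C@@H]1C[C@@H:4]2[CH:2]=[CH:7][C@@:1]1(C(=O)OC)[C:3](=O)[O:8]2>>CCS[C@@H]1C[CH:4]=[CH:2][CH:7]=[C:1]1C(=O)OC.O=[C:3]=[O:8]`, the groups around the reacting atoms can be read directly from the drawing. C1 is a quaternary carbon: it carries the methyl ester group and is bonded as well to C3, to C7 and to an unlabelled ring carbon, and that neighbour in turn carries the ethylthio group and one hydrogen. C4, at the other bridgehead, carries one hydrogen and is bonded to O8, to C2 and to an unlabelled methylene carbon, which links it to the carbon with the ethylthio group. C2 and C7 are the two alkene carbons, each with one hydrogen and no other substituent. C3 is a carbonyl carbon with its own exocyclic oxygen, set between C1 and O8.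

As drawn, from left to right, this step is a retro-Diels-Alder loss of carbon dioxide from the bicyclic adduct of a 2-pyrone and an alkene.

The reactant `CCS[C@@H]1C[C@@H:4]2[CH:2]=[CH:7][C@@:1]1(C(=O)OC)[C:3](=O)[O:8]2` has three two-atom bridges between C1 and C4: the alkene bridge of C7 and C2, the lactone bridge of C3 and O8, and the saturated bridge of the two unlabelled carbons. The lactone bridge is the one that departs. Two bonds break, C1-C3 and C4-O8, and each of them joins that bridge to a bridgehead. The departing unit is `O=[C:3]=[O:8]`, in which O8-C3 rises to a double bond. The six-membered ring of C1, C7, C2, C4 and the two unlabelled carbons remains, as `CCS[C@@H]1C[CH:4]=[CH:2][CH:7]=[C:1]1C(=O)OC`. In that product C1-C7 rises to a double bond, C2-C4 rises to a double bond and C7-C2 drops to a single bond, so the alkene of the reactant gives way to a conjugated diene. The ester group stays on C1, now an alkene carbon with no hydrogen, and C4 keeps its one hydrogen as an alkene carbon. The ethylthio group stays on the ring carbon beside C1, and the methylene carbon stays beside C4. The drawing gives the two ends of the step and leaves open where the saddle point lies between them. What it does show is that the two breaking bonds differ in kind, one carbon-carbon and one carbon-oxygen: the carbon end of the departing bridge sits on the quaternary C1 with its ester group, the oxygen end on C4 with its hydrogen.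

Energies are electronic, at B3LYP-D3(BJ)/def2-SVP in the gas phase, counted from the minimum at the reactant end of the path; how far a bond has come means the share made of its change in Wiberg bond order between the path's two ends. The step has a barrier of 28.3 kcal/mol and a reaction energy of -16.1 kcal/mol. At the saddle point C1-C3 measures 1.85 Å (bond order 0.54) and C4-O8 measures 2.11 Å (bond order 0.29). On the mean the two breaking bonds have come 54% of their way at the saddle point; the 246 steps of its class computed alike show a median of 54%, eight of ten between 53% and 55%: this step lies at that median. Cut in two at their median reaction energy, -9.5 kcal/mol, these steps stand so: the more downhill half has its saddle points at a median of 54%, the other half at 54%: within a point of each other: in this class the two halves do not part; this step is of the more downhill half. From class to class: of the 167 classes computed alike, the third whose median reaction energies are the most downhill (-107.9 kcal/mol to -35.0 kcal/mol) has its classes' saddle points at a median of 26%, the middle third 39%, the third at the uphill end (-7.8 kcal/mol to +38.4 kcal/mol) 51%; this step's class, at -9.5 kcal/mol, is of the middle third; for related steps textbooks know this direction, the more downhill the earlier the saddle point, as the Hammond postulate. Over the steps of this step's class the bond in C1-C3's place is the further along at the saddle point in 0 of every 100, the one in C4-O8's place in 100; in 0 the two are level or no call can be made; in this step C4-O8 is the further along. On a next step of this step's class allow for one point to either side of the class's median: eight of ten or more of its steps lie within that. On the same geometries the more reliable ωB97M-V/def2-TZVP gives this step a barrier of 35.6 kcal/mol and a reaction energy of -10.8 kcal/mol.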